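Seeing `C[Si](C)(C)O[C:4]1=[C:9](Cl)[CH2:1][O:8][C:7](=O)[CH2:5]1>>C[Si](C)(C)O[C:4]([C:9](Cl)=[CH2:1])=[CH2:5].O=[C:7]=[O:8]`, the forecaster thought of a ring of six atoms that would give up two single bonds and release carbon dioxide. As drawn, from left to right, this step is a retro-hetero-Diels-Alder loss of carbon dioxide from a 3,6-dihydro-2-pyranone to a diene. As drawn, the ring runs through C4, C9, C1, O8, C7 and C5, with the trimethylsiloxy group on C4 and the chlorine on C9. C1-O8 and C5-C7 break. C4-C9 drops to a single bond, while C9-C1 and C5-C4 rise to double bonds. O8-C7 rises to a double bond in the departing carbon dioxide.

The forecaster reasoned that the substituents would decide how the two ruptures share the work. It argued that if C1-O8 lengthened ahead of C5-C7, positive charge should gather over C1, C9 and C4 as an allylic system. The forecaster thought that the siloxy oxygen could stabilize this charge as an oxocarbenium. It also thought that the chlorine would help to spread it, which is probably mistaken, since the chlorine is on the middle carbon of the allylic system and cannot share the charge by resonance. Negative charge would then sit on the departing carboxylate at O8 and C7. The forecaster judged the opposite sequence unfavorable because it would place a carbanion on C5 next to an enol ether carbon. It concluded that C1-O8 should be far along toward rupture at the transition state, and that C5-C7 should have only begun to stretch.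

For the height of the barrier, the forecaster reasoned that loss of carbon dioxide should release much energy. It expected the donor and, on its earlier premise about the chlorine, the halogen to lower a zwitterion-like transition state, and it expected the lack of solvation to keep the barrier from being low. The forecaster argued that a strongly exothermic step should have no late transition state. It argued too that the stretching of both bonds should rule out an early one, and it concluded that the transition state should be central.

The optimised structures speak to the distances. In the carbon-oxygen bond that opens the ring, the calculation has a C1-O8 distance of 1.42 Å at the reactant end of the path and a C1-O8 distance of 2.22 Å at the transition state. The forecast of 2.30 Å for C1-O8 was 0.08 Å too long, which counts as a hit. The carbon-carbon bond of the ring goes with a C5-C7 distance of 1.52 Å at the reactant end of the path and a C5-C7 distance of 1.67 Å at the transition state. The forecast of 2.00 Å for C5-C7 was 0.33 Å too long.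

How far has each bond come at the saddle point? Bond orders are Wiberg bond orders in the IAO basis and charges are IAO charges, at B3LYP-D3(BJ)/def2-SVP. The two bonds that break appear as C1-O8 with a bond order of 0.26 at the transition state and C5-C7 with a bond order of 0.73. The three bonds that become double stand as C5-C4 with a bond order of 1.15, C9-C1 with a bond order of 1.53 and O8-C7 with a bond order of 1.48. The bond between the two substituted ring carbons appears as C4-C9 with a bond order of 1.26. C1-O8 has covered 72% of the way to its product bond order, and C5-C7 has covered 24% of the way to its product bond order. The two breaking bonds have made 48% of their change in bond order on average, and the calculation adds a synchronicity of 0.50 at the transition state. The blind forecast that the transition state would be central holds: the saddle point is central. Along the path C1-O8 changes before C5-C7, and the path has a single stage.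

The atoms of the leaving fragment carry charges as well. O8 bears a charge of -0.33 e on O8 at the reactant end of the path and a charge of -0.47 e on O8 at the transition state. C7 bears a charge of 0.52 e on C7 at the reactant end of the path and a charge of 0.52 e on C7 at the transition state.

The energies come next. Energies are given in electronic energy at ωB97M-V/def2-TZVP//B3LYP-D3(BJ)/def2-SVP in the gas phase, unless something else is named, and a barrier is counted from the minimum at the reactant end of the path. Over the whole step the calculation gives a reaction energy in electronic energy between the minima at the two ends of the path at ωB97M-V/def2-TZVP//B3LYP-D3(BJ)/def2-SVP in the gas phase that comes to -0.5 kcal/mol. At this level, and between these minima, the calculation finds the step less exothermic than the forecaster expected. For the climb to the transition state it gives a barrier in electronic energy above the minimum at the reactant end of the path at ωB97M-V/def2-TZVP//B3LYP-D3(BJ)/def2-SVP in the gas phase that comes to 37.1 kcal/mol. The blind forecast of 31.0 kcal/mol for the barrier in electronic energy above the minimum at the reactant end of the path at ωB97M-V/def2-TZVP//B3LYP-D3(BJ)/def2-SVP in the gas phase was 6.1 kcal/mol too low.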